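Start with the groups on and next to the reacting atoms, as drawn in `CC(=O)OC[C:9](=[CH2:7])[CH-:1][N+:5](C)=[CH2:8]>>CC(=O)OC[C:9]1=[CH:1][N:5](C)[CH2:8][CH2:7]1`. As drawn, from left to right, this step is a 1,5-electrocyclisation of a C-vinyl azomethine ylide. Take the reactant from left to right. An acetate ester is bonded through its oxygen to a methylene carbon, and that methylene carbon is bonded to C9. C9 bears no hydrogen: it carries this acetoxymethyl group, a double bond to the methylene carbon C7, and a single bond to C1. What does C1 carry? One hydrogen and the formal negative charge, and its other bond goes to N5. N5 carries the formal positive charge, a methyl group, and a double bond to C8, another methylene carbon. You can now read a chain of five atoms: C7, C9, C1, N5, C8, with an unsubstituted methylene carbon at each end. Which atoms have to meet? The two ends, C7 and C8. The C8-C7 bond forms, and it is the one bond formed in this step. The other three changes are changes of order: C1-C9 rises to a double bond, N5-C8 drops to a single bond, and C9-C7 drops to a single bond. And the groups? The acetoxymethyl group on C9 and the methyl group on N5 stay attached, and no bond inside them changes. The product `CC(=O)OC[C:9]1=[CH:1][N:5](C)[CH2:8][CH2:7]1` holds a new five-membered ring of C9, C1, N5, C8 and C7. N5 now bears three single bonds, to C1, C8 and the methyl group, and carries no formal charge. C7 and C8 are now adjacent methylene carbons of the ring, and C9 carries the acetoxymethyl group outside it. Barriers from the reactant at its lowest located minimum, in electronic energy, in the gas phase, on geometries optimised at B3LYP-D3(BJ)/def2-SVP. From B3LYP/def2-SVP to B3LYP-D3(BJ)/def2-SVP this step's barrier goes from 10.6 kcal/mol to 10.3 kcal/mol: by -0.3 kcal/mol. Of its class 93 steps are computed alike: for them that move has a median of -0.5 kcal/mol, and eight of ten lie between -1.0 kcal/mol and +0.1 kcal/mol: this step lies inside that span. The class's median move, -0.5 kcal/mol, is small: what counts on a next step of this class computed alike is the allowance: the barrier at B3LYP/def2-SVP with the median added came within 0.6 kcal/mol of the barrier at B3LYP-D3(BJ)/def2-SVP in eight of ten or more of these steps. For this step too the sum came within the allowance: 10.1 kcal/mol, 0.2 kcal/mol from its barrier at B3LYP-D3(BJ)/def2-SVP; without the median added the miss is 0.3 kcal/mol; this step is one of the 93 steps counted.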